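We begin at the reactant end of the path, with the whole step on the board: `C[C:6]#[N+:7][C-:8](c1ccccc1Cl)[CH:9]=[C:1](C)[CH3:2]>>C/[CH:6]=[N:7]/[C:8](c1ccccc1Cl)=[CH:9]\[C:1](C)=[CH2:2]`.

Let us read the left side slowly. C6 carries a methyl group and is triply bonded to N7. N7 bears a formal positive charge and C8 a formal negative charge. C8 also holds an ortho-chlorophenyl ring and C9. C9 is a vinyl carbon with one hydrogen, double bonded to C1, and C1 carries two methyl groups. One of those methyl groups is C2, and H2 is one of its three hydrogens.

As drawn, from left to right, this step is a [1,6] shift of hydrogen from a methyl group, cis to the dipole on the far carbon of the vinyl group, to the nitrile carbon of a C-vinyl nitrile ylide, giving a 2-azatriene.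

Now the right side. C6 holds the former H2 as well as its methyl group, and it is double bonded to N7. C2 is a methylene end, double bonded to C1. The formal charges are gone. Reading the two sides against each other, H2-C6 forms and H2-C2 breaks. C2-C1 rises to a double bond, C9-C8 rises to a double bond, and C1-C9 drops to a single bond. N7-C8 is drawn single on both sides. Counting along the chain from C2 through C1, C9, C8 and N7 to C6 gives six atoms, and H2 has to pass from one end of that chain to the other.

We need our terms on the board. Energies are given in electronic energy at B3LYP-D3(BJ)/def2-SVP in the gas phase and a barrier is counted from the minimum at the reactant end of the path, unless something else is named. The charges are IAO charges and the bond orders are of Wiberg's kind, in the IAO basis.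

What do H2-C6 and H2-C2 look like in the middle of the stretch? The point at 50% of the stretch of the path in which the bonds change has an electronic energy at B3LYP-D3(BJ)/def2-SVP in the gas phase of 11.8 kcal/mol above the minimum at the reactant end of the path, with 1.49 Å for H2-C6 (bond order 0.31), 1.25 Å for H2-C2 (0.62).

How high is the barrier that H2 has to cross? The barrier comes out as a 12.3 kcal/mol barrier at B3LYP-D3(BJ)/def2-SVP in the gas phase, in electronic energy, above the minimum at the reactant end of the path. Right beside it stands a 15.6 kcal/mol barrier at ωB97M-V/def2-TZVP//B3LYP-D3(BJ)/def2-SVP in the gas phase, in electronic energy, above the minimum at the reactant end of the path.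

Where does the transition state lie? The transition state is reached at 54% of the stretch of the path in which the bonds change.

And how far have H2-C2 and H2-C6 changed there? The two forming and breaking bonds have made 46% of their change in bond order at the transition state, on average: by that measure (under 40% early, over 60% late) it is central; where it lies on the way, in per cent of the stretch, is another measure.

The path has a single stage.

We come back to H2, with C6 and C2 on either side of it: the point at 99% of the stretch of the path in which the bonds change has an electronic energy at B3LYP-D3(BJ)/def2-SVP in the gas phase of 1.6 kcal/mol below the minimum at the reactant end of the path, with 1.11 Å for H2-C6 (bond order 0.87), 2.05 Å for H2-C2 (0.04).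

At 99% of that stretch the path is not yet at its end: the energy there lies 11.9 kcal/mol above the minimum at the product end of the path. The calculation gives a reaction energy of -13.5 kcal/mol at B3LYP-D3(BJ)/def2-SVP in the gas phase, in electronic energy, between the minima at the two ends of the path. B3LYP-D3(BJ)/def2-SVP puts this step's reaction energy too high: on the same geometries ωB97M-V/def2-TZVP gives -20.9 kcal/mol.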